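Two bonds form in `CC[C:6]1=[CH:4][CH:1]=[CH:2]C1.FC(F)[CH:7]=[O:3]>>CC[C@@:6]12C[C@@H:2]([CH:1]=[CH:4]1)[O:3][C@@H:7]2C(F)F`: C6-C7 and C2-O3. C7-O3 drops to a single bond. C6-C4 drops to a single bond, C1-C2 drops to a single bond, and C4-C1 rises to a double bond. C6 carries the ethyl group and sits in a five-membered ring with C4, C1, C2 and a methylene carbon. C7 carries the difluoromethyl group and is double-bonded to O3. So C6 and C2 are the two ends of the diene, and C7 and O3 are the two ends of the carbon-oxygen double bond. The step drawn here, read from left to right, is a hetero-Diels-Alder reaction of a diene with a heterodienophile. At the saddle point the reacting atoms form a ring of six atoms, exo, with difluoromethyl as the reference group.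

The saddle point and the minima on both sides were optimised at B3LYP-D3(BJ)/def2-SVP, and every other level in these notes is a single point on those geometries. How high is the barrier at the geometry's own level, and what is the reaction energy? How far does each number differ at the other levels?

Here the level is B3LYP-D3(BJ)/def2-SVP in the gas phase, energies are told in electronic energy and a barrier is measured from the separated molecules, save where something else is named. For this step the calculation gives a barrier that comes to 10.1 kcal/mol in electronic energy above the separated molecules at B3LYP-D3(BJ)/def2-SVP in the gas phase. The two sides are separated by a reaction energy that comes to -17.2 kcal/mol in electronic energy between the separate, relaxed molecules of the two sides at B3LYP-D3(BJ)/def2-SVP in the gas phase.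

Now one basis set after another, starting with the same functional on another basis set. What does the single point give? It comes out with a barrier that comes to 16.4 kcal/mol in electronic energy above the separated molecules at B3LYP-D3(BJ)/def2-TZVP//B3LYP-D3(BJ)/def2-SVP in the gas phase. The reaction side has a reaction energy that comes to -8.6 kcal/mol in electronic energy between the separate, relaxed molecules of the two sides at B3LYP-D3(BJ)/def2-TZVP//B3LYP-D3(BJ)/def2-SVP in the gas phase. From B3LYP-D3(BJ)/def2-SVP to B3LYP-D3(BJ)/def2-TZVP//B3LYP-D3(BJ)/def2-SVP the barrier, counted from the separated molecules, rises by 6.3 kcal/mol; both barriers are in electronic energy in the gas phase.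

Next on the list is a single point on a different basis set again. Here the step has a barrier that comes to 17.4 kcal/mol in electronic energy above the separated molecules at B3LYP/6-31G(d)//B3LYP-D3(BJ)/def2-SVP in the gas phase. For the two sides I note a reaction energy that comes to -9.8 kcal/mol in electronic energy between the separate, relaxed molecules of the two sides at B3LYP/6-31G(d)//B3LYP-D3(BJ)/def2-SVP in the gas phase. From B3LYP-D3(BJ)/def2-SVP to B3LYP/6-31G(d)//B3LYP-D3(BJ)/def2-SVP the barrier, counted from the separated molecules, rises by 7.3 kcal/mol; both barriers are in electronic energy in the gas phase.

Then one functional after another. The next single point keeps the basis set of the entry just above. It yields a barrier that comes to 10.9 kcal/mol in electronic energy above the separated molecules at M06-2X/6-31G(d)//B3LYP-D3(BJ)/def2-SVP in the gas phase. Alongside it stands a reaction energy that comes to -24.7 kcal/mol in electronic energy between the separate, relaxed molecules of the two sides at M06-2X/6-31G(d)//B3LYP-D3(BJ)/def2-SVP in the gas phase. From B3LYP-D3(BJ)/def2-SVP to M06-2X/6-31G(d)//B3LYP-D3(BJ)/def2-SVP the barrier, counted from the separated molecules, moves by 0.8 kcal/mol: the two values count as about the same; both barriers are in electronic energy in the gas phase.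

Back on the basis set of the optimisation, with another functional. The computed values are a barrier that comes to 7.6 kcal/mol in electronic energy above the separated molecules at PBE0-D3(BJ)/def2-SVP//B3LYP-D3(BJ)/def2-SVP in the gas phase and, for the two sides, a reaction energy that comes to -25.5 kcal/mol in electronic energy between the separate, relaxed molecules of the two sides at PBE0-D3(BJ)/def2-SVP//B3LYP-D3(BJ)/def2-SVP in the gas phase. From B3LYP-D3(BJ)/def2-SVP to PBE0-D3(BJ)/def2-SVP//B3LYP-D3(BJ)/def2-SVP the barrier, counted from the separated molecules, falls by 2.5 kcal/mol; both barriers are in electronic energy in the gas phase.

One single point remains, where functional and basis set both differ. What are its two numbers? The single point supplies a barrier that comes to 16.5 kcal/mol in electronic energy above the separated molecules at ωB97X-D/6-311+G(d,p)//B3LYP-D3(BJ)/def2-SVP in the gas phase. Beside that goes a reaction energy that comes to -16.4 kcal/mol in electronic energy between the separate, relaxed molecules of the two sides at ωB97X-D/6-311+G(d,p)//B3LYP-D3(BJ)/def2-SVP in the gas phase. From B3LYP-D3(BJ)/def2-SVP to ωB97X-D/6-311+G(d,p)//B3LYP-D3(BJ)/def2-SVP the barrier, counted from the separated molecules, rises by 6.4 kcal/mol; both barriers are in electronic energy in the gas phase.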